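`CS[C:9](=[S:5])[O:3][CH2:1][CH2:8]CCl`

Notes to self: the bonds to track are H8-S5, H8-C8 and C1-O3, in `CS[C:9](=[S:5])[O:3][CH2:1][CH2:8]CCl>>CS[C:9]([SH:5])=[O:3].ClC[CH:8]=[CH2:1]`. The step drawn here, read from left to right, is a Chugaev elimination. On the left stands one molecule, a xanthate ester. C9 carries a methylthio group, S5 by a double bond and O3 by a single bond. O3 is joined to C1, a methylene carbon, and C1 to C8, a methylene carbon that bears H8 and a chloromethyl group. H8 passes from C8 to S5: H8-S5 is the new bond and H8-C8 is gone. C1-O3 breaks too. C8-C1 rises to a double bond, O3-C9 rises to a double bond, and C9-S5 drops to a single bond. At the transition state the reacting atoms H8, S5, C9, O3, C1 and C8 form a ring of six atoms. On the right stand two molecules. One is a thiol, with S5 as its sulfur, O3 as its carbonyl oxygen and the methylthio group on C9. The other is allyl chloride, with C1 as its terminal methylene carbon and the chloromethyl group on C8. Only the level of the energy changes: the geometries are those of B3LYP-D3(BJ)/def2-SVP; by reaction energy is meant the difference between the separate, relaxed molecules of the two sides; the energies are electronic, in the gas phase. This step's reaction energy is 17.3 kcal/mol at B3LYP-D3(BJ)/def2-SVP and 13.6 kcal/mol at ωB97M-V/def2-TZVP; that is a shift of -3.7 kcal/mol. For this class (148 counted steps), shifts run from -3.2 kcal/mol to -0.7 kcal/mol in eight cases of ten, with a median of -2.2 kcal/mol; among those counted, this step lies under that span. For a further step in this class, the class's rule gives its reaction energy at ωB97M-V/def2-TZVP as the one at B3LYP-D3(BJ)/def2-SVP less 2.2 kcal/mol, allowing 1.5 kcal/mol, as far as that span reaches from the median; the margin tells how well the one level can stand in for the other in this class, not how accurate either is. Applied to this step, the rule turns 17.3 kcal/mol into 15.1 kcal/mol (less 2.2 kcal/mol); the value computed at ωB97M-V/def2-TZVP is 13.6 kcal/mol, 1.5 kcal/mol away, inside the margin; a step beyond the span's end nearer the median can still lie inside the margin, which is the span's longer side.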